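Look at the drawn reactant, `Fc1cc(F)cc([C@H:9]2[CH2:6][CH:5]=[N:2]2)c1`, and begin with what is attached to each atom. C9 carries a benzene ring with two fluorine atoms, plus one hydrogen, and it has ring bonds to N2 and C6. C6 is a plain methylene with two hydrogens. C5 bears one hydrogen and is doubly bonded to N2, and N2 carries no substituent. The ring has four members.

Now you can see the whole step: `Fc1cc(F)cc([C@H:9]2[CH2:6][CH:5]=[N:2]2)c1>>Fc1cc(F)cc(/[CH:9]=[N:2]\[CH:5]=[CH2:6])c1`.

The step drawn here, read from left to right, is a four-electron ring opening of a 1-azetine.

Compare the two sides atom by atom. What has to change? C6-C9 breaks, and that is the one bond lost. C6-C5 rises to a double bond. N2-C9 rises to a double bond. C5-N2 drops to a single bond. Notice where the groups end up: the aryl group stays on C9, which now belongs to a carbon-nitrogen double bond, and C6 remains a methylene, now at the end of a carbon-carbon double bond.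

That leaves you with some questions. How far has C6-C9 stretched at the saddle point? Have the other three bonds moved along with it, or do they wait? Does charge collect on either end of the breaking bond? And how high is the climb?

Take the stretch. The optimised structures have C6-C9 measuring 1.57 Å at the reactant end of the path and C6-C9 measuring 2.16 Å at the transition state.

How far is that in terms of bonding? Now we need bond orders, and the charges are IAO charges and the bond orders are of Wiberg's kind, in the IAO basis, at B3LYP-D3(BJ)/def2-SVP. At the saddle point you find C6-C9 with a bond order of 0.53 at the transition state, and C6-C9 has covered 51% of the way to its product bond order. And the other three bonds? The calculation shows C6-C5 with a bond order of 1.32, N2-C9 with a bond order of 1.31 and C5-N2 with a bond order of 1.61.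

Where does this place the saddle point along the path? The saddle point is central, and the path runs in one stage.

What about the two ends of the breaking bond? C6 holds -0.29 e on C6 at the reactant end of the path and -0.34 e on C6 at the transition state. C9 holds 0.01 e on C9 at the reactant end of the path and 0.05 e on C9 at the transition state.

Now for the climb. For what comes next, energies are given in electronic energy at ωB97M-V/def2-TZVP//B3LYP-D3(BJ)/def2-SVP in the gas phase, unless something else is named, and a barrier is counted from the minimum at the reactant end of the path. The ring opening costs a 39.2 kcal/mol barrier in electronic energy above the minimum at the reactant end of the path at ωB97M-V/def2-TZVP//B3LYP-D3(BJ)/def2-SVP in the gas phase.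

And where does the step end? It closes with a -2.0 kcal/mol reaction energy in electronic energy between the minima at the two ends of the path at ωB97M-V/def2-TZVP//B3LYP-D3(BJ)/def2-SVP in the gas phase.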